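I read the drawing before anything else: `FC(F)(F)[C:8]#[N+:1][S-:3].FC(F)(F)[N:9]=[CH2:6]>>FC(F)(F)[C:8]1=[N:1][S:3][CH2:6][N:9]1C(F)(F)F`. A trifluoromethyl group sits on C8. A second trifluoromethyl group sits on N9. C6 is a methylene end, with hydrogens as its only substituents. N1 stands between C8 and S3, with a formal plus charge on N1 and a formal minus charge on S3. S3 carries no substituent at all. Partner A is `FC(F)(F)[C:8]#[N+:1][S-:3]`, which bears N1, S3 and C8, and partner B is `[CH2:6]=[N:9]C(F)(F)F`, which bears C6 and N9. The step drawn here, read from left to right, is a 1,3-dipolar cycloaddition of a nitrile sulfide to an imine.

Now the bonds. Two bonds form: C8-N9 and S3-C6. The bond C8-N1 is drawn triple on the left and double on the right. N9-C6 drops to a single bond. The product holds a five-membered ring. I write down what is open. How close are the reacting ends at the saddle point? Which new bond has come further? Where does that point lie between the two ends of the path? Which partner gives electrons?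

I take the geometry next. The saddle point has a single imaginary frequency of 257i cm-1. Its structure shows lengths of 2.10 Å for C8-N9 and 2.73 Å for S3-C6 at the transition state. For scale, I set beside these C8-N9 at 1.41 Å at the product end of the path and S3-C6 at 1.85 Å.

Distances alone leave the progress open, so I turn to bonding. The bond orders are of Wiberg's kind, in the IAO basis and the charges are IAO charges, at B3LYP-D3(BJ)/def2-SVP. The two new contacts carry C8-N9 with a bond order of 0.28 at the transition state and S3-C6 with a bond order of 0.27. C8-N9 and S3-C6 are about equally far along at the transition state. The two forming bonds have made 25% of their change in bond order on average at the transition state. That settles the position too: the saddle point is early. Along the path the bonds change in one stage.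

On to the electrons. I compare the two orbital pairings, and the gap from the HOMO of partner B to the LUMO of partner A at B3LYP-D3(BJ)/def2-SVP, 6.7 eV, is larger than the gap from the HOMO of partner A to the LUMO of partner B at B3LYP-D3(BJ)/def2-SVP, 5.2 eV. The charges on the partners come out as a net charge of 0.01 e on partner A at the transition state and a net charge of -0.01 e on partner B at the transition state.

How high is the barrier? The level is PBE0-D3(BJ)/def2-SVP//B3LYP-D3(BJ)/def2-SVP in the gas phase and the energies are given in electronic energy, unless something else is named; a barrier is counted from the separated molecules. From the separated pair I get a -3.1 kcal/mol barrier in electronic energy above the separated molecules at PBE0-D3(BJ)/def2-SVP//B3LYP-D3(BJ)/def2-SVP in the gas phase. The second count gives a 4.2 kcal/mol barrier in electronic energy above the complex of the two partners at PBE0-D3(BJ)/def2-SVP//B3LYP-D3(BJ)/def2-SVP in the gas phase. The depth of the complex is no sharp number here: in a double-zeta basis close partners borrow each other's basis functions, and that lowers both the complex and the transition state by a few kcal/mol against the separated molecules. Where does the step end? It closes with a reaction energy of -55.2 kcal/mol in electronic energy between the separate, relaxed molecules of the two sides at PBE0-D3(BJ)/def2-SVP//B3LYP-D3(BJ)/def2-SVP in the gas phase.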